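One bond has to be made in `O=CC1CC[C:4](=[O+:5][O-:8])CC1>>O=CC1CC[C:4]2(CC1)[O:5][O:8]2`: C4-O8 forms. No bond is broken as drawn, and C4-O5, double on the left, drops to a single bond. Three atoms carry these changes: C4, O5 and O8. The reactant is built on a six-membered carbon ring. C4 belongs to that ring and has three neighbours on the left, two ring carbons and O5. O5 bears a formal positive charge, and O8, joined to O5 alone, bears a formal negative charge. On the right, C4 has four neighbours, both formal charges are gone, and O5 and O8 stay joined to each other. Both ends of the new bond belong to one molecule, so one reactant gives one product. That product holds a three-membered ring of one carbon and two oxygens, and this carbon is shared with the six-membered ring. An aldehyde group stands on the ring carbon opposite C4 and is drawn alike on both sides. The step drawn here, read from left to right, is a closure of a carbonyl oxide to a dioxirane.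

The path can now be followed from the reactant end, with two quantities in view: the energy and the state of C4-O8. Unless something else is named, an energy here is an electronic energy at B3LYP-D3(BJ)/def2-SVP in the gas phase and a barrier is counted from the minimum at the reactant end of the path. Throughout, by bond order is meant the Wiberg bond order in the IAO basis. Where does the transition state lie? 2% of the stretch of the path in which the bonds change lies before the transition state. How far has C4-O8 come at that saddle point? At the transition state the forming bond stands at 7% of its change in bond order; under 40% counts as early and over 60% as late, so it is early; the per cent of the stretch measures something else, the place on the way. The atoms to look at on this part of the path are C4 and O8. 2% of the way along the stretch of the path in which the bonds change, the electronic energy at B3LYP-D3(BJ)/def2-SVP in the gas phase lies 22.0 kcal/mol above the minimum at the reactant end of the path; C4-O8 measures 2.02 Å (bond order 0.35). How high is the barrier of the step? The calculation gives a 22.0 kcal/mol barrier in electronic energy above the minimum at the reactant end of the path at B3LYP-D3(BJ)/def2-SVP in the gas phase, and beside it stands a 19.3 kcal/mol barrier in electronic energy above the minimum at the reactant end of the path at ωB97M-V/def2-TZVP//B3LYP-D3(BJ)/def2-SVP in the gas phase. The path runs in one stage. At what place in the stretch is C4-O8 through the middle of its change? C4-O8 reaches half of its change at 40% of the stretch of the path in which the bonds change. Then the bond to look at is again C4-O8. 98% of the way along the stretch of the path in which the bonds change, the electronic energy at B3LYP-D3(BJ)/def2-SVP in the gas phase lies 11.0 kcal/mol below the minimum at the reactant end of the path; C4-O8 measures 1.47 Å (bond order 0.88). The point at 98% of that stretch is not the path's end: its energy stands 10.2 kcal/mol above the minimum at the product end of the path. The step shows a reaction energy that comes to -21.2 kcal/mol in electronic energy between the minima at the two ends of the path at B3LYP-D3(BJ)/def2-SVP in the gas phase.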